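`c1ccc(/[C:5]([CH3:4])=[CH:3]/[CH:9]=[O:8])nc1`

I start with what is drawn. C5 carries a methyl group, which is C4 with H4 on it, and it also carries a pyridine ring. C5 is double-bonded to C3. C3 is joined to C9, the aldehyde carbon, and O8 sits on C9. Here is the step: `c1ccc(/[C:5]([CH3:4])=[CH:3]/[CH:9]=[O:8])nc1>>c1ccc([C:5](=[CH2:4])/[CH:3]=[CH:9]\[OH:8])nc1`. As drawn, from left to right, this step is a [1,5] sigmatropic shift of hydrogen from a methyl group, cis to the carbonyl group, to the oxygen of an enone or enal, giving a dienol.

I do the bookkeeping now. H4 moves. H4-C4 breaks and H4-O8 forms. C4-C5 rises to a double bond. C5-C3 drops to a single bond. C3-C9 rises to a double bond. C9-O8 drops to a single bond.

Next comes what one would expect from these structures. The forecaster reasoned that H4 would have to be shared between two atoms lying apart in the reactant. It reasoned that the chain would have to distort to bring C4 close to O8. The forecaster judged the barrier from those two demands. The forecaster thought that an enol should lie above its carbonyl tautomer. It reasoned that the step would therefore be uphill. It inferred that the transition state would resemble the dienol and would be late. The forecaster assumed that the two bonds to H4 would belong to one motion of one hydrogen. It expected H4-C4 and H4-O8 to change together. It pictured the whole path as one stage through a single transition state with no intermediate.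

Now I turn to the calculation. Unless something else is named, an energy here is an electronic energy at B3LYP-D3(BJ)/def2-SVP in the gas phase and a barrier is counted from the minimum at the reactant end of the path. By bond order is meant the Wiberg bond order in the IAO basis.

I fix my eye on H4-O8 and H4-C4 on the climb. The point at 23% of the stretch of the path in which the bonds change has an electronic energy at B3LYP-D3(BJ)/def2-SVP in the gas phase of 16.3 kcal/mol above the minimum at the reactant end of the path, with 1.62 Å for H4-O8 (bond order 0.11), 1.12 Å for H4-C4 (0.79).

Where does the transition state lie? The transition state lies at 45% of the stretch of the path in which the bonds change. The blind forecast that the transition state would be late does not hold: at the transition state the two forming and breaking bonds stand, on average, at 53% of their change in bond order; under 40% counts as early and over 60% as late, so it is central; the per cent of the stretch measures something else, the place on the way.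

Do H4-C4 and H4-O8 change together or one after the other? At the transition state, H4-C4 and H4-O8 are about equally far along. Bond by bond, H4-C4 reaches half of its change at 43% of the stretch of the path in which the bonds change, and H4-O8 reaches half of its change at 45% of that stretch. As for their sequence, the blind forecast that the two bonds would change together along the path is left without a verdict here.

How high is the climb to the transition state? The calculation finds a barrier that comes to 29.7 kcal/mol above the minimum at the reactant end of the path, in electronic energy at ωB97M-V/def2-TZVP//B3LYP-D3(BJ)/def2-SVP in the gas phase. Beside it stands a barrier that comes to 27.7 kcal/mol above the minimum at the reactant end of the path, in electronic energy at B3LYP-D3(BJ)/def2-SVP in the gas phase. The blind forecast of 40.0 kcal/mol for the barrier in electronic energy above the minimum at the reactant end of the path at B3LYP-D3(BJ)/def2-SVP in the gas phase came out 12.3 kcal/mol too high.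

On the descent I check H4-O8 and H4-C4 again. The point at 73% of the stretch of the path in which the bonds change has an electronic energy at B3LYP-D3(BJ)/def2-SVP in the gas phase of 18.1 kcal/mol above the minimum at the reactant end of the path, with 0.99 Å for H4-O8 (bond order 0.73), 1.74 Å for H4-C4 (0.11). From the point at 73% of that stretch the energy has 8.1 kcal/mol yet to fall to the minimum at the product end of the path. The step carries a 10.0 kcal/mol reaction energy between the minima at the two ends of the path, in electronic energy at B3LYP-D3(BJ)/def2-SVP in the gas phase.

What of the shape of the path as a whole? The blind forecast that the path would run in one stage holds: the path runs in one stage.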